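Student: How can one saddle point be quoted with several different barriers, and what does each of them count?

Tutor: Begin with the bonds in `O=C(C(F)(F)F)[C:6]#[N+:2][S-:5].CC(C)(C)[C:3]#[CH:7]>>CC(C)(C)[c:3]1[s:5][n:2][c:6](C(=O)C(F)(F)F)[cH:7]1`: C6-C7 forms and S5-C3 forms. Now look at the atoms as drawn. On the left, C6 is triple-bonded to N2, N2 carries the positive formal charge, and S5 carries the negative one. C6 also bears the carbonyl group with its trifluoromethyl group. In the alkyne, a triple bond joins C7 and C3; C7 is the end carbon with its hydrogen, and C3 bears the tert-butyl group. The product holds a five-membered ring in which sulfur and nitrogen are neighbours.

As drawn, from left to right, this step is a 1,3-dipolar cycloaddition of a nitrile sulfide to an alkyne.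

Two questions are open. How high is the saddle point above the two molecules on their own? And what becomes of that height as we go from one kind of energy to the next? We will take the kinds one at a time, and each number will belong to the same saddle point.

Barriers are counted from the separated molecules; unless something else is named they are given in electronic energy, in the gas phase, at ωB97M-V/def2-TZVP//B3LYP-D3(BJ)/def2-SVP. On that count, the calculation finds a barrier in electronic energy above the separated molecules at ωB97M-V/def2-TZVP//B3LYP-D3(BJ)/def2-SVP in the gas phase that comes to 5.6 kcal/mol. That bare electronic energy is our starting point.

Zero-point energy is the next term to bring in, and with it the step has a barrier in electronic energy with zero-point energy above the separated molecules at ωB97M-V/def2-TZVP//B3LYP-D3(BJ)/def2-SVP in the gas phase that comes to 6.2 kcal/mol. Enthalpy comes next, with a barrier in enthalpy above the separated molecules at ωB97M-V/def2-TZVP//B3LYP-D3(BJ)/def2-SVP in the gas phase that comes to 6.0 kcal/mol. Then we reach free energy, where the computed step shows a barrier in free energy (harmonic, 1 atm) above the separated molecules at ωB97M-V/def2-TZVP//B3LYP-D3(BJ)/def2-SVP in the gas phase that comes to 18.3 kcal/mol. Seen as a shift, going from electronic energy to free energy (harmonic, 1 atm) at B3LYP-D3(BJ)/def2-SVP in the gas phase raises the barrier, counted from the separated molecules, by 12.7 kcal/mol.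

The soft vibrations are the next thing to look at. The treatment of low modes after Grimme gives each vibration an entropy between that of a harmonic oscillator and that of a free rotor, closer to the rotor the softer the vibration, while zero-point energy and enthalpy stay harmonic. With that treatment, the saddle point has a barrier in free energy (low modes after Grimme, 1 atm) above the separated molecules at ωB97M-V/def2-TZVP//B3LYP-D3(BJ)/def2-SVP in the gas phase that comes to 19.3 kcal/mol.

The standard state remains to be changed. For the harmonic treatment, this change brings a barrier in free energy (harmonic, 1 M) above the separated molecules at ωB97M-V/def2-TZVP//B3LYP-D3(BJ)/def2-SVP in the gas phase that comes to 16.4 kcal/mol. For the treatment after Grimme, the same change brings a barrier in free energy (low modes after Grimme, 1 M) above the separated molecules at ωB97M-V/def2-TZVP//B3LYP-D3(BJ)/def2-SVP in the gas phase that comes to 17.4 kcal/mol.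

Where does the step lead once both new bonds are in place?

The step has a -92.1 kcal/mol reaction energy in electronic energy between the minima at the two ends of the path at ωB97M-V/def2-TZVP//B3LYP-D3(BJ)/def2-SVP in the gas phase.

The path also shows a -81.2 kcal/mol reaction energy in electronic energy between the minima at the two ends of the path at B3LYP-D3(BJ)/def2-SVP in the gas phase.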